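`C=[C:2](/[N:7]=[N:4]/C)[CH:6]=O`

Let us start with the ring in which the bonds change, the four atoms C2, N7, N4 and C6 at the saddle point of `C=[C:2](/[N:7]=[N:4]/C)[CH:6]=O>>C=[C:2]=[N:7][N:4](C)[CH:6]=O`. We draw both ends on the board and read them slowly. On the left, C2 carries a methylene end and is joined to C6, the formyl carbon, and to N7. N7 is double-bonded to N4, and N4 carries a methyl group. So the four atoms stand as an open chain, with C6 and N4 at its two ends. On the right, C6 sits on N4. The new bond C6-N4 forms, and C2-C6 breaks. C2-N7 rises to a double bond, and N7-N4 drops to a single bond. C2 now has double bonds on both sides, one to the methylene carbon and one to N7, and N4 carries the methyl group, the formyl carbon and N7.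

We locate the saddle point and the minima on both sides at B3LYP-D3(BJ)/def2-SVP. The levels M06-2X/def2-TZVP and ωB97M-V/def2-TZVP are single points on those structures. How high is the barrier for this shift of the formyl carbon, and how far does the number differ from level to level? Where does the minimum at the far end of the path stand?

What follows is electronic energy at B3LYP-D3(BJ)/def2-SVP in the gas phase wherever nothing else is named, with each barrier counted from the minimum at the reactant end of the path. We take the two other levels in the order just named, and we write down the shifts ahead of anything else. Going from B3LYP-D3(BJ)/def2-SVP to M06-2X/def2-TZVP//B3LYP-D3(BJ)/def2-SVP, in electronic energy in the gas phase, raises the barrier, counted from the minimum at the reactant end of the path, by 3.6 kcal/mol. For the second entry on the board, going from B3LYP-D3(BJ)/def2-SVP to ωB97M-V/def2-TZVP//B3LYP-D3(BJ)/def2-SVP, in electronic energy in the gas phase, raises the barrier, counted from the minimum at the reactant end of the path, by 3.7 kcal/mol.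

With the shifts written down, we turn to the barriers themselves. Keeping the structures of the saddle point and of the minima on both sides as B3LYP-D3(BJ)/def2-SVP gave them, the barrier in electronic energy above the minimum at the reactant end of the path in the gas phase is 45.3 kcal/mol at B3LYP-D3(BJ)/def2-SVP, 48.9 kcal/mol at M06-2X/def2-TZVP and 49.0 kcal/mol at ωB97M-V/def2-TZVP.

That leaves the minimum on the right of the board, with the formyl carbon on N4. Beside the reactant, the board holds a reaction energy of -6.2 kcal/mol in electronic energy between the minima at the two ends of the path at B3LYP-D3(BJ)/def2-SVP in the gas phase. Then comes a reaction energy of -4.7 kcal/mol in electronic energy between the minima at the two ends of the path at M06-2X/def2-TZVP//B3LYP-D3(BJ)/def2-SVP in the gas phase. The third entry is a reaction energy of -2.0 kcal/mol in electronic energy between the minima at the two ends of the path at ωB97M-V/def2-TZVP//B3LYP-D3(BJ)/def2-SVP in the gas phase.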